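On seeing `C1CC1[NH2+:7][BH3-:3].CC[C:5](C(F)F)=[O:6]>>C1CC1[NH:7][BH2:3].CC[C@@H:5](C(F)F)[OH:6]`, the forecaster thought first of the two fluorines. As drawn, from left to right, this step is a transfer of two hydrogens from an amine borane to a carbonyl group. Partner A is `[BH3-:3][NH2+:7]C1CC1`, which bears B3, N7, H3 and H7, and partner B is `CC[C:5](=[O:6])C(F)F`, which bears C5 and O6. In partner A, N7 carries a formal positive charge and a cyclopropyl group, and B3 carries a formal negative charge. In partner B, C5 carries an ethyl group and a difluoromethyl group beside its double bond to O6.

Which bonds have to change? As drawn, H3 moves from B3 to C5 and H7 moves from N7 to O6. H3-C5 and H7-O6 form, B3-H3 and H7-N7 break, and C5-O6 drops to a single bond. The products are `BNC1CC1` and `CC[C@H](O)C(F)F`.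

How high should the barrier be? The forecaster reasoned that the fluorines should make C5 more electrophilic and more willing to accept hydride. It reasoned too that they should make O6 a poorer base toward H7. The forecaster argued that hydride transfer to carbon should be the more demanding part of the step, so the net effect should be a barrier lower than that of a simple dialkyl ketone. A small opposing effect was thought to come from the cyclopropyl group on N7, which should slightly reduce the hydride-giving power of the boron-hydrogen bonds. The forecaster concluded with one figure for the barrier above the complex of the two partners.

What should the transition state look like? The forecaster reasoned that the step should be strongly exothermic, with a polar carbonyl exchanged for strong oxygen-hydrogen and carbon-hydrogen bonds. A step of that kind should have an early transition state.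

What should the two bonds at H7 look like there? The forecaster expected the hydride to lead and the proton to lag. H7-N7 should then be stretched only modestly, and H7-O6 should still be long.

The calculation now takes up these questions. Here the level is ωB97M-V/def2-TZVP//B3LYP-D3(BJ)/def2-SVP in the gas phase, energies are told in electronic energy and a barrier is measured from the complex of the two partners, save where something else is named.

How high is the barrier, then? One set of structures, the saddle point and the minima on both sides as optimised at B3LYP-D3(BJ)/def2-SVP, gives a barrier in electronic energy above the complex of the two partners in the gas phase of 6.5 kcal/mol at B3LYP-D3(BJ)/def2-SVP, 10.4 kcal/mol at B3LYP/6-31G(d), 8.7 kcal/mol at B3LYP-D3(BJ)/6-31G(d), 3.8 kcal/mol at PBE0-D3(BJ)/def2-SVP and 10.5 kcal/mol at ωB97M-V/def2-TZVP. The blind forecast of 19.0 kcal/mol for the barrier in electronic energy above the complex of the two partners at ωB97M-V/def2-TZVP//B3LYP-D3(BJ)/def2-SVP in the gas phase turned out 8.5 kcal/mol too high.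

Where does the step end up in energy? The whole step comes to a -21.7 kcal/mol reaction energy in electronic energy between the minima at the two ends of the path at ωB97M-V/def2-TZVP//B3LYP-D3(BJ)/def2-SVP in the gas phase.

What is spent on shape at the saddle point, and what comes back from contact? The electronic distortion energy of partner A at B3LYP-D3(BJ)/def2-SVP in the gas phase, 17.3 kcal/mol, and that of partner B, 17.3 kcal/mol, are about the same. Against that cost stands an electronic interaction energy of -40.5 kcal/mol between the two distorted partners at the transition state at B3LYP-D3(BJ)/def2-SVP in the gas phase.

Where is H3 at that point? The path opens with B3-H3 at 1.23 Å at the reactant end of the path, and the saddle point has B3-H3 at 1.37 Å at the transition state. On the carbon side the saddle point has H3-C5 at 1.39 Å, and the path closes with H3-C5 at 1.11 Å at the product end of the path.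

How far has H7 travelled from N7? The path opens with H7-N7 at 1.03 Å at the reactant end of the path, and the optimised saddle point has H7-N7 at 1.11 Å at the transition state. The forecast of 1.15 Å for H7-N7 turned out 0.04 Å too long, which counts as a hit.

And how close has H7 come to O6? The alcohol end of the path has H7-O6 at 0.97 Å at the product end of the path, and the saddle point has H7-O6 at 1.44 Å at the transition state. The forecast of 1.40 Å for H7-O6 turned out 0.04 Å too short, which counts as a hit.

How much charge has moved between the partners at the saddle point? The charges are IAO charges and the bond orders are of Wiberg's kind, in the IAO basis, at B3LYP-D3(BJ)/def2-SVP. In the calculation, partner A has given up 0.30 e of charge at the transition state, and partner B has taken up 0.30 e of charge at the transition state.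

How strong are the changing bonds there? The bond order of H7-O6 at the transition state, 0.24, is smaller than that of H3-C5, 0.41, and the bond order of B3-H3 at the transition state, 0.51, is smaller than that of H7-N7, 0.64. Alongside these, the optimised structure has a bond order of 1.37 for C5-O6 at the transition state and a bond order of 0.88 for B3-N7.

And how far has each bond come along its own change? H7-O6 has made 26% of its change in bond order, and H7-N7 has made 25% of its change in bond order. H3-C5 has made 44% of its change in bond order, and B3-H3 has made 48% of its change in bond order. On average the four forming and breaking bonds stand at 36% of their change in bond order. The blind forecast that the transition state would be early holds: the saddle point is early.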